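`COC(OC)[CH2:9][OH:6].C1C[C:8](=[O:4])C1>>COC(OC)[CH:9]=[O:6].C1C[CH:8]([OH:4])C1`

`COC[CH2:9][OH:6].C1C[C:8](=[O:4])C1>>COC[CH:9]=[O:6].C1C[CH:8]([OH:4])C1`

As drawn, from left to right, either reaction is an uncatalysed transfer of two hydrogens from an alcohol to a carbonyl group.

The single change between the two structures is the group on C9: a dimethoxymethyl group in the dimethoxymethyl member, a methoxymethyl group in the methoxymethyl member. That group stands directly on C9, an atom whose bond to H9 breaks. The carbon through which it is attached carries two methoxy groups in the dimethoxymethyl member and one in the methoxymethyl member, and no bond to that carbon forms or breaks. In each member the alcohol is primary: C9 carries O6, H9 and a further hydrogen, and H6 is bonded to O6. The partner in both members is cyclobutanone, a ketone with a four-membered ring. Its carbonyl carbon is C8 and its carbonyl oxygen is O4. Two bonds break and two form, the same in both members: H9-C9 and O6-H6 break, H9-C8 and H6-O4 form. C9-O6 rises to a double bond, and C8-O4 drops to a single bond. The ketone becomes cyclobutanol, with the former H9 on C8 and the former H6 on O4. The alcohol becomes an aldehyde with C9 as its carbonyl carbon: dimethoxyacetaldehyde in the dimethoxymethyl member, methoxyacetaldehyde in the methoxymethyl member.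

Each structure is the one optimised at B3LYP-D3(BJ)/def2-SVP, whatever the level of its energy; electronic energy and the gas phase apply to every barrier here; gaps of 1.0 kcal/mol or less are left uncalled; a barrier means, for both members, the height above the separated molecules.

At B3LYP/def2-SVP one finds a barrier of 30.0 kcal/mol for the dimethoxymethyl member and of 28.8 kcal/mol for the methoxymethyl member: the two lie 1.2 kcal/mol apart, and the methoxymethyl member has the lower barrier.

For the dimethoxymethyl member the barrier at B3LYP-D3(BJ)/def2-SVP is 24.2 kcal/mol, for the methoxymethyl member it is 23.0 kcal/mol, a gap of 1.2 kcal/mol with the methoxymethyl member as the lower.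

The dimethoxymethyl member's barrier moves by -5.8 kcal/mol from B3LYP/def2-SVP to B3LYP-D3(BJ)/def2-SVP, the methoxymethyl member's by -5.8 kcal/mol: taken as the methoxymethyl member's barrier less the dimethoxymethyl member's, the gap is -1.2 kcal/mol before the change and after, the same to the tenth.

For the 250 pairs counted in this class, which 226 reactions make up, by size, the median move is 5.2 kcal/mol for a barrier and 0.6 kcal/mol for a gap, and eight gaps of ten move by 1.2 kcal/mol or less; 144 of the pairs have a gap that is called at B3LYP/def2-SVP: at B3LYP-D3(BJ)/def2-SVP the order is kept in 111 of these, turned round in none and too close to call in 33; this pair is one of those counted.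

If a further pair of this class is in question, carry the gap over from B3LYP/def2-SVP to B3LYP-D3(BJ)/def2-SVP unchanged and allow 1.2 kcal/mol, which covers eight cases of ten; a single barrier is another matter: its median move, 5.2 kcal/mol, is at least twice the gap's, 0.6 kcal/mol; the 1.2 kcal/mol comes from the spread of the gaps' moves and says nothing of the error of either level.

Worked on this pair: a move of 0.0 kcal/mol, within the allowance of 1.2 kcal/mol; the pair's order holds: the methoxymethyl member has the lower barrier at B3LYP/def2-SVP and at B3LYP-D3(BJ)/def2-SVP.

How often such an estimate holds was counted on some computed cases of the class; for further cases it may hold less often.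

The barriers are better taken from ωB97M-V/def2-TZVP, which on the same geometries gives 32.8 kcal/mol for the dimethoxymethyl member and 31.8 kcal/mol for the methoxymethyl member.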